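What sits on the reacting atoms in `COC(OC)S(=O)(=O)[N:8]=[S@:9](C)[CH2:2][CH3:7]>>[CH2:7]=[CH2:2].COC(OC)S(=O)(=O)[NH:8][S:9]C`? Sulfur S9 carries a methyl group and an ethyl chain, bound through C2, and is drawn with a defined configuration. Its double bond runs to N8. N8 carries a sulfonyl group, whose sulfur bears a carbon with two methoxy groups and one hydrogen.

As drawn, from left to right, this step is a syn elimination of a sulfilimine over five centres, the nitrogen taking the beta hydrogen, giving an alkene and a sulfenamide.

Which molecules stand on each side? The left side holds one molecule, the sulfilimine `[CH3:7][CH2:2][S@@:9](C)=[N:8]S(=O)(=O)C(OC)OC`. The right side holds two: ethene, `[CH2:7]=[CH2:2]`, made up of C2 and C7 with their hydrogens, and the sulfenamide `COC(OC)S(=O)(=O)[NH:8][S:9]C`. In the sulfenamide, N8 is bonded to the former H7, to the sulfonyl group and to S9, and S9 bears the methyl group.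

Which bonds are gone, and which are new? H7 passes from C7 to N8: H7-C7 breaks and H7-N8 forms. C2-S9 breaks as well, and C7-C2 rises to a double bond. Nitrogen and sulfur are joined by a double bond in the sulfilimine and by a single bond in the sulfenamide.

What do the two carbons carry? In the ethyl chain, C7 bears three hydrogens, H7 among them, and C2 bears two. In ethene, each of the two carbons bears two hydrogens.

Electronic energies in the gas phase are used throughout; by reaction energy is meant the difference between the separate, relaxed molecules of the two sides; the geometries come from B3LYP-D3(BJ)/def2-SVP and stay the same at both levels.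

From B3LYP/def2-SVP to B3LYP-D3(BJ)/def2-SVP this step's reaction energy goes from -1.5 kcal/mol to 4.6 kcal/mol, a shift of +6.1 kcal/mol; the two levels give the reaction energy opposite signs.

Over 39 counted steps of this class, the median shift is +6.6 kcal/mol and eight of ten fall between +5.8 kcal/mol and +9.8 kcal/mol; this step is among those counted and lies inside that span.

For a further step of this class, the reaction energy at B3LYP-D3(BJ)/def2-SVP is estimated as the one at B3LYP/def2-SVP plus 6.6 kcal/mol; the margin is 3.2 kcal/mol, that span's farthest reach from its median; it is the shift's spread that the margin measures: how near either level comes to the true value is another matter.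

On this step: -1.5 kcal/mol plus 6.6 kcal/mol gives 5.1 kcal/mol, against 4.6 kcal/mol at B3LYP-D3(BJ)/def2-SVP; 0.5 kcal/mol apart, inside the margin.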